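The reaction as drawn, `c1ccc(cc1)Cc1n[c:3]([O-:7])c(c(n1)-c1ccc(cc1)F)-c1ccc(S(=O)(C)=O)cc1.[CH3:1][Br:8]>>c1ccc(cc1)Cc1nc(c(-c2ccc(cc2)S(=O)(=O)C)[c:3]([O:7][CH3:1])n1)-c1ccc(F)cc1.[Br-:8]`, puts a formal negative charge on O7 of the substrate. O7 is bonded to C3, a ring carbon with a ring nitrogen on one side and, on the other, a ring carbon bearing the methylsulfonylphenyl group. The same ring also carries a fluorophenyl group and a benzyl group. In the bromomethane, C1 carries three hydrogens and Br8. Between the two sides of the drawing, O7-C1 forms and C1-Br8 breaks. In the product, C3 carries a methoxy group and Br8 stands alone as bromide. The drawing shows an SN2 attack on an alkyl halide by an aryloxide.

Which number is the barrier of this one saddle point? How does it shift with the kind of energy, and how with the reference from which it is counted? Throughout, barriers count from the separate molecules, in gas-phase electronic energy, save where noted. Geometries and energies were taken from the neural network potential OrbMol v2. On this convention this step has a barrier of 5.6 kcal/mol above the isolated molecules, in electronic energy. The path started from one starting conformer.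

Now the kind of energy. The treatment of low modes after Grimme gives each vibration an entropy between that of a harmonic oscillator and that of a free rotor, closer to the rotor the softer the vibration, while zero-point energy and enthalpy stay harmonic. With this treatment the step has a barrier of 18.3 kcal/mol above the isolated molecules, in free energy (Grimme's treatment of low modes, 1 atm and 298 K). Put as a shift, free energy instead of electronic energy raises the barrier counted from the separated molecules by 12.7 kcal/mol.

Now the zero. Two partners offer a second reference beside the isolated molecules, namely the pair of them bound to each other. The same saddle point then stands at a barrier of 15.8 kcal/mol above the partners' complex, in electronic energy. Put as a gap between the two zeros, from the two partners' complex the electronic barrier is 10.2 kcal/mol higher than from the isolated molecules. The free-energy count from this reference gives a barrier of 17.3 kcal/mol above the partners' complex, in free energy. The potential imitates ωB97M-V/def2-TZVPD.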